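`CC(C)(C)[S-:5].C=C[CH2:6][F:8]`

Two bonds carry this reaction: S5-C6 forms and C6-F8 breaks. The sulfur S5 belongs to the thiolate `CC(C)(C)[S-:5]`, where it holds the negative charge and sits on a tertiary carbon with three methyl groups. The carbon C6 is the methylene group of `C=C[CH2:6][F:8]`, bonded to the fluorine F8 on one side and to a vinyl group on the other. On the product side S5 is bonded to C6 in the thioether `C=CCSC(C)(C)C`, and F8 leaves as `[F-]`, taking the negative charge with it. With labels the whole change is `CC(C)(C)[S-:5].C=C[CH2:6][F:8]>>C=C[CH2:6][S:5]C(C)(C)C.[F-:8]`.

As someone who makes such thioethers, I want three things from the calculation. How high is the barrier? Where on the way from the starting pair to the products does the transition state lie? And how far has each of the two bonds come at the points in between?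

A word on conventions, to be read with every number below: the level is B3LYP-D3(BJ)/ma-def2-SVP (with p functions on hydrogen) in a conductor-like polarizable continuum model of acetonitrile and the energies are given in electronic energy, unless something else is named; a barrier is counted from the complex of the two partners; the geometries were optimised in that medium too. For the bonds, bond orders are Wiberg bond orders in the IAO basis.

Now walk along the path from the reactant end. The thing to look at in the molecule is C6, with sulfur on one side and fluorine on the other, and how tightly each of them is held. At a point on the climb, 26% into the stretch of the path in which the bonds change, the electronic energy at B3LYP-D3(BJ)/ma-def2-SVP (with p functions on hydrogen) in a conductor-like polarizable continuum model of acetonitrile stands at 13.8 kcal/mol above the complex of the two partners; S5-C6 is 2.76 Å long (bond order 0.18), C6-F8 is 1.70 Å long (0.57).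

Going on, keep an eye on the same two distances and the two bond orders, and on the energy. The question of where the top lies comes next, and the transition state lies at 42% of the stretch of the path in which the bonds change. Taking the two bond changes as the yardstick, judged by how far the bond changes have come, the transition state is central.

Is there any resting place on the way, an intermediate in which fluoride has gone and sulfur has yet to arrive? As computed, the path runs in one stage.

Past the top, look again at C6 and its two neighbours: 49% into the stretch of the path in which the bonds change, the electronic energy at B3LYP-D3(BJ)/ma-def2-SVP (with p functions on hydrogen) in a conductor-like polarizable continuum model of acetonitrile stands at 16.3 kcal/mol above the complex of the two partners; S5-C6 is 2.54 Å long (bond order 0.47), C6-F8 is 1.99 Å long (0.28).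

For the pace of each bond there is one marker apiece. For the leaving group, C6-F8 reaches half of its change at 38% of the stretch of the path in which the bonds change. For the incoming sulfur, S5-C6 reaches half of its change at 52% of that stretch.

That leaves the height of the barrier, the number I care about as a practical chemist. On the path's own energy surface the calculation gives a 16.8 kcal/mol barrier in electronic energy above the complex of the two partners at B3LYP-D3(BJ)/ma-def2-SVP (with p functions on hydrogen) in a conductor-like polarizable continuum model of acetonitrile. Energies recomputed on the same geometries with a second functional yield a 25.1 kcal/mol barrier in electronic energy above the complex of the two partners at ωB97M-V/def2-TZVP//B3LYP-D3(BJ)/ma-def2-SVP (with p functions on hydrogen) in a conductor-like polarizable continuum model of acetonitrile.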